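Look at the reaction as drawn, `C/[N:5]=[CH:9]/[O:8][c:3]1ccc(-c2ccccn2)cn1>>C[N:5]([CH:9]=[O:8])[c:3]1ccc(-c2ccccn2)cn1`, and ask which bonds have to change. C3-N5 forms and C3-O8 breaks. So C3, a ring carbon, holds O8 on the left and N5 on the right. What happens along the rest of the chain? In the reactant, O8 links C3 to C9, and C9 carries one hydrogen and a double bond to N5, which bears a methyl group. In the product, N5 holds three carbons: the methyl carbon, C3 and C9. C9-N5 drops to a single bond and O8-C9 rises to a double bond, which leaves C9 as a formyl carbon on N5. You can also read off the surroundings of C3. It sits in a six-membered ring, right beside the ring nitrogen, and that ring carries a second six-membered ring with a nitrogen of its own. Both rings are drawn alike on the two sides of the arrow.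

As drawn, from left to right, this step is a Chapman rearrangement.

Where do the structures for the energies come from? The saddle point and the minima on both sides were optimised at B3LYP-D3(BJ)/def2-SVP. You then keep those structures as they stand and take single points at three other levels. What barrier does each level give on these same structures? And what reaction energy?

For everything that comes next, the level is B3LYP-D3(BJ)/def2-SVP in the gas phase, the energies are given in electronic energy and a barrier is counted from the reactant at its lowest located minimum, unless something else is named.

Take the shifts in an order that the names of the levels suggest, and ask of each one what it does to the barrier. Start with the functional of the geometry and a second basis set. With B3LYP-D3(BJ)/def2-SVP as the reference, B3LYP-D3(BJ)/def2-TZVP//B3LYP-D3(BJ)/def2-SVP moves the barrier, counted from the reactant at its lowest located minimum, by no more than 0.6 kcal/mol, in electronic energy in the gas phase: the two values count as about the same. Now keep that second basis set and change the functional. With B3LYP-D3(BJ)/def2-SVP as the reference, M06-2X/def2-TZVP//B3LYP-D3(BJ)/def2-SVP gives a barrier, counted from the reactant at its lowest located minimum, that is 2.7 kcal/mol higher, in electronic energy in the gas phase. Then return to the basis set of the geometry and take a third functional. With B3LYP-D3(BJ)/def2-SVP as the reference, ωB97X-D/def2-SVP//B3LYP-D3(BJ)/def2-SVP moves the barrier, counted from the reactant at its lowest located minimum, by no more than 0.5 kcal/mol, in electronic energy in the gas phase: the two values count as about the same.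

And the barriers themselves? Here they come in the same order, with the geometry's own level at the head. One set of structures, the saddle point and the minima on both sides as optimised at B3LYP-D3(BJ)/def2-SVP, gives a barrier in electronic energy above the reactant at its lowest located minimum in the gas phase of 39.1 kcal/mol at B3LYP-D3(BJ)/def2-SVP, 38.5 kcal/mol at B3LYP-D3(BJ)/def2-TZVP, 41.8 kcal/mol at M06-2X/def2-TZVP and 39.6 kcal/mol at ωB97X-D/def2-SVP.

Now turn to the other end of the step, the product against the reactant. Again the geometry's own level comes at the head, with a reaction energy that comes to -24.5 kcal/mol in electronic energy between the reactant and the product, each at its lowest located minimum at B3LYP-D3(BJ)/def2-SVP in the gas phase. The second level has a reaction energy that comes to -22.9 kcal/mol in electronic energy between the reactant and the product, each at its lowest located minimum at B3LYP-D3(BJ)/def2-TZVP//B3LYP-D3(BJ)/def2-SVP in the gas phase. The third level has a reaction energy that comes to -22.1 kcal/mol in electronic energy between the reactant and the product, each at its lowest located minimum at M06-2X/def2-TZVP//B3LYP-D3(BJ)/def2-SVP in the gas phase. The fourth level has a reaction energy that comes to -25.7 kcal/mol in electronic energy between the reactant and the product, each at its lowest located minimum at ωB97X-D/def2-SVP//B3LYP-D3(BJ)/def2-SVP in the gas phase.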